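The bonds to be made and broken are those of `Cc1ccc(C[S@H+:5][SiH2-:7])cc1>>Cc1ccc(C[S:5][SiH3:7])cc1`: Si7-H5 forms and S5-H5 breaks. As drawn, from left to right, this step is a shift of a hydrogen from sulfur to silicon in the Lewis adduct of a silylene with a single thiol molecule, the second half of the insertion into the S-H bond, computed in the gas phase. The reactant `Cc1ccc(C[S@H+:5][SiH2-:7])cc1` carries two formal charges on adjacent atoms, a positive one on S5 and a negative one on Si7. S5 has three partners as drawn: Si7, H5 and a benzylic methylene carbon. The labelled structure gives S5 a defined configuration. Si7 bears two hydrogens besides its bond to S5. The methylene carbon is attached to a six-membered benzene ring, and the para position of that ring bears a methyl group. In this one step, H5 passes from S5 to Si7, a shift between neighbouring atoms. The product `Cc1ccc(C[S:5][SiH3:7])cc1` shows no formal charges. Its S5 is a thioether sulfur with two partners, the methylene carbon and Si7, and it is no stereocentre. Si7 has four partners in the product: S5 and three hydrogens, of which H5 is one. Barriers are told in electronic energy, at B3LYP-D3(BJ)/def2-SVP; as its zero a barrier has the reactant at its lowest located minimum; no structure was relaxed in a solvent model: each such model acts on the gas-phase geometries as they are. This step's barrier is 16.1 kcal/mol in the gas phase and 18.4 kcal/mol in a conductor-like polarizable continuum model of toluene, a shift of +2.3 kcal/mol with the change of medium. Taking the 141 counted steps of the class together, eight of ten shifts lie from +1.5 kcal/mol to +2.4 kcal/mol, around a median of +2.0 kcal/mol; this step, itself counted, lies within that span. With a further step of the class in view, the estimate of the barrier in the conductor-like model of toluene is the value in the gas phase plus 2.0 kcal/mol; the margin that goes with the estimate is 0.5 kcal/mol, the farthest that the span runs from its median; the margin tells how well the one medium's barrier can stand in for the other's, nothing on the continuum model's accuracy. Worked through for this step, 16.1 kcal/mol plus 2.0 kcal/mol equals 18.1 kcal/mol, beside 18.4 kcal/mol computed in the conductor-like model of toluene, so that 0.3 kcal/mol lies between the two, inside the margin; with nothing added the gap would be 2.3 kcal/mol.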